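Four bonds change between the labelled atoms of `CO[CH:2]=[C:4]=O.CC[C:6](C)=[C:9]=O>>CC[C@:6]1(C)[C:4](=O)[C@H:2](OC)[C:9]1=O`: C2-C9 and C4-C6 form, while C2-C4 and C6-C9 each drop to a single bond. As drawn, from left to right, this step is a [2+2] cycloaddition of two ketenes to a cyclobutane-1,3-dione. The molecule `CO[CH:2]=[C:4]=O` is methoxyketene. Its chain runs from C2 through C4 to the ketene oxygen, with a double bond on either side of C4. C2 carries a hydrogen and the methoxy group, attached through its oxygen, and C4 carries nothing beyond C2 and that ketene oxygen. The molecule `CC[C:6](C)=[C:9]=O` is ethyl(methyl)ketene: C6 is double-bonded to C9, and C9 is double-bonded to oxygen. C6 carries a methyl group and an ethyl group and has no hydrogen. The reacting atoms are of two kinds. C4 and C9 are the central carbons of their ketenes, each bound to oxygen, whereas C2 and C6 are the substituted ends. Each new bond pairs one kind with the other across the two molecules: C2, the substituted end of methoxyketene, joins C9, the central carbon of its partner, and C6, the substituted end of the partner, joins C4. No bond links C2 to C6 or C4 to C9. The product `CC[C@:6]1(C)[C:4](=O)[C@H:2](OC)[C:9]1=O` has a new ring of four carbon atoms, in which the ketone carbons C4 and C9 stand opposite each other, as do the saturated carbons C2 and C6. C2 now bears the hydrogen and the methoxy group, C6 the methyl and ethyl groups, and both are drawn as stereocentres with a defined configuration. Every atom of the two ketenes is present in the product. Electronic energies in the gas phase, barriers from the separated molecules; both levels on geometries from B3LYP-D3(BJ)/def2-SVP. This step's barrier is 18.2 kcal/mol at M06-2X/def2-TZVP and 18.0 kcal/mol at ωB97M-V/def2-TZVP: it moves by -0.2 kcal/mol. That move has a median of -0.4 kcal/mol in its class (99 steps computed alike) and runs from -1.3 kcal/mol to +0.2 kcal/mol in eight of ten: this step lies inside that span. A small median move, -0.4 kcal/mol: on a next step of this class computed alike allow for 0.9 kcal/mol around the barrier at M06-2X/def2-TZVP with the median added: so near the sum came to the barrier at ωB97M-V/def2-TZVP in eight of ten or more of these steps. For this step the sum is 17.8 kcal/mol and the barrier at ωB97M-V/def2-TZVP 18.0 kcal/mol: 0.2 kcal/mol apart, within the allowance.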